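What happens, bond by bond, when these two molecules react: `CC[c:9]1nc[cH:5][n:7][n:8]1.Fc1cccc([C:1]#[CH:6])c1>>CC[c:9]1nc[cH:5][cH:6][c:1]1-c1cccc(F)c1.[N:7]#[N:8]`?

Start with the frontier orbitals and the names of their owners: partner A is `CC[c:9]1nc[cH:5][n:7][n:8]1`, which bears C5, N7, N8 and C9, and partner B is `[CH:6]#[C:1]c1cccc(F)c1`, which bears C1 and C6. Partner A has the HOMO of partner A at -6.4 eV at B3LYP-D3(BJ)/def2-SVP and the LUMO of partner A at -2.1 eV at B3LYP-D3(BJ)/def2-SVP. Partner B has the HOMO of partner B at -6.7 eV at B3LYP-D3(BJ)/def2-SVP and the LUMO of partner B at -1.3 eV at B3LYP-D3(BJ)/def2-SVP. Which filled orbital lies closer to the other molecule's empty one? The gap from the HOMO of partner A to the LUMO of partner B at B3LYP-D3(BJ)/def2-SVP, 5.1 eV, is larger than the gap from the HOMO of partner B to the LUMO of partner A at B3LYP-D3(BJ)/def2-SVP, 4.6 eV.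

The step drawn here, read from left to right, is a Diels-Alder reaction of a triazine or pyridazine with an alkyne in which dinitrogen leaves in the same kinetic step. From the saddle point the path followed at this level leads down to the aromatic ring and dinitrogen and passes the bicyclic adduct's geometry without stopping at a minimum.

Now read the drawing. Partner A is a six-membered ring holding three nitrogens, and N7 and N8 are bonded to each other. C9 and C5 stand opposite each other in that ring, linked on one side through N8 and N7. C9 carries the ethyl group and C5 a hydrogen. In partner B, C6 carries a hydrogen and C1 the fluorophenyl ring. Two bonds form, C9-C1 and C5-C6, and two break, C9-N8 and N7-C5. N7 and N8 leave as `N#N`, and `CC[c:9]1nc[cH:5][cH:6][c:1]1-c1cccc(F)c1` remains. C9-C1 joins the two carbons that carry groups, and C5-C6 joins the two that carry hydrogen.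

One convention for what comes next: the bond orders are of Wiberg's kind, in the IAO basis and the charges are IAO charges, at B3LYP-D3(BJ)/def2-SVP. Do the two new bonds grow at one pace? Do the ring bonds give way alongside them? And which partner gives electrons?

The optimised saddle point has C9-C1 at 2.46 Å and C5-C6 at 1.97 Å and C9-N8 at 1.38 Å and N7-C5 at 1.39 Å at the transition state. Back at the start, the ring holds a C9-N8 distance of 1.34 Å at the reactant end of the path and an N7-C5 distance of 1.33 Å. The motion across the saddle has a single imaginary frequency of 505i cm-1, and C5-C6 makes up 76% of the stretching of the four forming and breaking bonds in the imaginary mode.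

Now the new bonds: at the transition state, C5-C6 is further along than C9-C1, and the bond order of C5-C6 at the transition state, 0.46, is larger than that of C9-C1, 0.22. In terms of progress, C5-C6 stands at 32% of its change in bond order at the transition state, while C9-C1 stands at 17% of its change in bond order. For the ring bonds, C9-N8 stands at 13% of its change in bond order, and N7-C5 stands at 19% of its change in bond order. On average the four forming and breaking bonds stand at 20% of their change in bond order, and the saddle point is early.

What is the sequence along the path? Along the path C5-C6 changes before C9-N8, and along the path N7-C5 and C9-N8 change together. The path runs in two stages through a single transition state, with no minimum between them.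

As for the electrons, partner B has given up 0.04 e of charge at the transition state, and partner A has taken up 0.04 e of charge at the transition state.

Now to energies: unless something else is named, an energy here is an electronic energy at B3LYP-D3(BJ)/def2-TZVP on geometries from B3LYP-D3(BJ)/def2-SVP in the gas phase and a barrier is counted from the complex of the two partners. What does it cost to bend each partner into shape? The electronic distortion energy of partner A at B3LYP-D3(BJ)/def2-SVP in the gas phase, 20.6 kcal/mol, is larger than that of partner B, 12.6 kcal/mol. The other side of the ledger holds an electronic interaction energy of -14.8 kcal/mol between the two distorted partners at the transition state at B3LYP-D3(BJ)/def2-SVP in the gas phase.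

How high is the climb? The calculation gives a 27.2 kcal/mol barrier at B3LYP-D3(BJ)/def2-TZVP//B3LYP-D3(BJ)/def2-SVP in the gas phase, in electronic energy, above the complex of the two partners.

Where does the step end? It closes with a reaction energy of -90.8 kcal/mol at B3LYP-D3(BJ)/def2-TZVP//B3LYP-D3(BJ)/def2-SVP in the gas phase, in electronic energy, between the minima at the two ends of the path.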